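`O=[C:8]=[CH:9]Br.Clc1ccccc1[CH:3]=[O:7]`

Bromine and one hydrogen stand on C9 of the ketene, and a benzene ring with a chlorine ortho to its point of attachment stands on C3 of the aldehyde, in `O=[C:8]=[CH:9]Br.Clc1ccccc1[CH:3]=[O:7]>>O=[C:8]1[C@H:9](Br)[C@@H:3](c2ccccc2Cl)[O:7]1`. As drawn, from left to right, this step is a [2+2] cycloaddition of a ketene with a carbonyl compound to a beta-lactone. The ketene `O=[C:8]=[CH:9]Br` has C8 as its central carbon, doubly bonded both to C9 and to an oxygen atom. The second reactant, `[O:7]=[CH:3]c1ccccc1Cl`, is ortho-chlorobenzaldehyde, whose carbon C3 is doubly bonded to O7 and also carries one hydrogen. The product `O=[C:8]1[O:7][C@H:3](c2ccccc2Cl)[C@H:9]1Br` is a single molecule with a four-membered ring. That ring holds C8, C9, C3 and O7 in this sequence. C9-C3 is a new carbon-carbon bond between the ketene end and the aldehyde carbon, and C8-O7 is a new carbon-oxygen bond between the central ketene carbon and the aldehyde oxygen. C9-C8 drops to a single bond, and C3-O7 drops to a single bond. C8 is now the lactone carbonyl carbon. C9 and C3 are stereocentres in the product, each drawn with a defined configuration. All energies are electronic energies in the gas phase; reaction energies are differences between the separate, relaxed molecules of the two sides; one set of geometries, optimised at B3LYP-D3(BJ)/def2-SVP, serves both levels. From M06-2X/def2-TZVP to ωB97M-V/def2-TZVP this step's reaction energy goes from -34.0 kcal/mol to -35.7 kcal/mol, a shift of -1.7 kcal/mol. In this class, with 383 steps counted, the median shift is -1.7 kcal/mol, with eight of ten between -2.2 kcal/mol and -1.2 kcal/mol; this step is among those counted and lies inside that span. For a further step of this class, take 1.7 kcal/mol off the value at M06-2X/def2-TZVP, and the result estimates its reaction energy at ωB97M-V/def2-TZVP, with a margin of 0.5 kcal/mol, that span's farthest reach from its median; that margin is on the change of level alone. On this step -34.0 kcal/mol less 1.7 kcal/mol gives -35.7 kcal/mol, which is the value computed at ωB97M-V/def2-TZVP to the tenth.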